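On seeing `CC[B:2](CC)[CH2:8][C:9](c1cccnc1)=[O:4]>>CC[B:2](CC)[O:4][C:9](c1cccnc1)=[CH2:8]`, the forecaster thought of the boron B2. The step drawn here, read from left to right, is a 1,3-shift of boron from carbon to oxygen in an alpha-boryl ketone.

What do the drawn structures fix? On the left, B2 bears two ethyl groups and C8. C8 is joined to C9, and C9 bears O4 and a pyridyl ring. On the right, B2 bears O4 and the same two ethyl groups, and C9 still bears the pyridyl ring. B2-O4 forms and B2-C8 breaks in the same step. C8-C9 rises to a double bond and C9-O4 drops to a single bond.

What should set the atoms moving? The forecaster reasoned that two ethyl groups would leave the boron strongly Lewis acidic. It pictured the carbonyl oxygen O4 swinging toward B2 and its lone pair entering the empty p orbital. The forecaster expected the electron pair of the loosening boron-carbon bond to flow into the carbon-carbon pi system. It argued that the carbonyl should spread the negative character developing on C8. The pyridyl ring on C9 should stabilise that charge further, the forecaster thought.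

Where should the saddle point stand, and how high? The forecaster judged that a boron-oxygen bond would be much stronger than a boron-carbon bond. It concluded that the step should be markedly exothermic and the transition state early. The boron-carbon bond should then be only moderately stretched there, and the boron-oxygen bond should still be fairly long. The forecaster reasoned that the acidic boron and the stabilised electron pair should hold the barrier down, though it would still be a real barrier.

How high is the climb in the calculation? Unless something else is named, an energy here is an electronic energy at PBE0-D3(BJ)/def2-TZVP on geometries from B3LYP-D3(BJ)/def2-SVP in the gas phase and a barrier is counted from the minimum at the reactant end of the path. The calculation gives a 5.6 kcal/mol barrier in electronic energy above the minimum at the reactant end of the path at PBE0-D3(BJ)/def2-TZVP//B3LYP-D3(BJ)/def2-SVP in the gas phase. The blind forecast of 14.0 kcal/mol for the barrier in electronic energy above the minimum at the reactant end of the path at PBE0-D3(BJ)/def2-TZVP//B3LYP-D3(BJ)/def2-SVP in the gas phase lies 8.4 kcal/mol over the calculated value. The step as a whole comes to a -15.9 kcal/mol reaction energy in electronic energy between the minima at the two ends of the path at PBE0-D3(BJ)/def2-TZVP//B3LYP-D3(BJ)/def2-SVP in the gas phase.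

What do the two bonds at boron look like along the path? The optimised structures open with B2-C8 at 1.60 Å at the reactant end of the path. Next comes B2-C8 at 1.90 Å at the transition state. The forecast of 1.92 Å for B2-C8 is 0.02 Å longer than the calculated value and counts as a hit. The partner bond at boron appears with B2-O4 at 1.56 Å. The forecast of 1.85 Å for B2-O4 is 0.29 Å longer than the calculated value. The path closes with B2-O4 at 1.37 Å at the product end of the path.

How far have the bonds come at the top of the climb? The charges are IAO charges and the bond orders are of Wiberg's kind, in the IAO basis, at B3LYP-D3(BJ)/def2-SVP. The two bonds at boron stand with B2-O4 with a bond order of 0.73 at the transition state and B2-C8 with a bond order of 0.54. The carbon chain and the carbonyl group show C8-C9 with a bond order of 1.32 and C9-O4 with a bond order of 1.30. B2-O4 has covered 60% of the way to its product bond order, and B2-C8 has covered 44% of the way to its product bond order. At the transition state, B2-C8 is less advanced than B2-O4. On average the two forming and breaking bonds stand at 52% of their change in bond order at the transition state. The blind forecast that the transition state would be early does not hold: the saddle point is central.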